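Begin with the groups on the reacting atoms in this drawing, `C[N-:7][N+:1]#[C:5]C(F)(F)F.C[C:3](C)=[N:9]CC#N>>C[N:7]1[N:1]=[C:5](C(F)(F)F)[N:9](CC#N)[C:3]1(C)C`: N7 carries a methyl group, C5 a trifluoromethyl group, C3 two methyl groups and N9 a cyanomethyl group. The step drawn here, read from left to right, is a 1,3-dipolar cycloaddition of a nitrile imine to an imine. What is the first molecule? In `C[N-:7][N+:1]#[C:5]C(F)(F)F` a chain of three atoms runs from N7 through N1 to C5, with a formal negative charge on N7, a formal positive charge on N1 and a triple bond between N1 and C5. And the second? In `C[C:3](C)=[N:9]CC#N` a double bond links C3 to N9, and the methylene carbon on N9 bears the cyano group. What stands on the right? You have one neutral molecule, `C[N:7]1[N:1]=[C:5](C(F)(F)F)[N:9](CC#N)[C:3]1(C)C`, with a ring of five atoms, three nitrogens and two carbons, read round as N7, N1, C5, N9, C3; the formal charges of the left side are gone. Which bonds are new? Two: C5-N9 forms, tying the carbon that bears the trifluoromethyl group to the imine nitrogen, and N7-C3 forms, tying the methylated nitrogen to the imine carbon. Which are gone? No connection between two atoms is lost in the drawing. C5-N1, a triple bond on the left, stands as a double bond on the right, and N9-C3 drops to a single bond. What does that leave at the imine atoms? C3 has four single bonds, to N7, to N9 and to its two methyl groups, and N9 has three, to C3, to C5 and to the methylene carbon.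

By reaction energy is meant the difference between the separate, relaxed molecules of the two sides; the two levels differ in how the energy is computed, not in the structures: the geometries are those of B3LYP-D3(BJ)/def2-SVP; the comparison is of electronic energies in the gas phase. For this step the calculation gives a reaction energy of -63.1 kcal/mol at B3LYP-D3(BJ)/def2-SVP and of -64.0 kcal/mol at ωB97M-V/def2-TZVP; that is a shift of -0.9 kcal/mol. Among the 49 steps counted for this class, the same change of level shifts the reaction energy by -3.0 kcal/mol in the median, by -4.9 kcal/mol to -1.7 kcal/mol in eight of ten; this step, one of those counted, lies over that span. For a further step in this class, its reaction energy at B3LYP-D3(BJ)/def2-SVP less 3.0 kcal/mol stands for the one at ωB97M-V/def2-TZVP, usually to within 1.9 kcal/mol, as far as that span reaches from the median; the margin tells how well the one level can stand in for the other in this class, not how accurate either is. On this step: -63.1 kcal/mol less 3.0 kcal/mol gives -66.1 kcal/mol; at ωB97M-V/def2-TZVP the calculation gives -64.0 kcal/mol; the difference, 2.1 kcal/mol, is outside the margin.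

How often such an estimate holds was counted on some computed cases of the class; for further cases it may hold less often.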